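Trust nothing yet, and begin with what the drawing shows. At the reactant end of the path stand two molecules, and the step as drawn runs `c1csc([C:7]#[N+:3][O-:9])c1.CO[C:8]#[C:4]C>>CO[c:8]1[c:7](-c2cccs2)[n:3][o:9][c:4]1C`. As drawn, from left to right, this step is a 1,3-dipolar cycloaddition of a nitrile oxide to an alkyne.

Check the left-hand molecule atom by atom. C7 carries the thiophene ring and is triple-bonded to N3. N3 bears the formal positive charge, and O9, attached to N3, bears the formal negative one. In the right-hand molecule a triple bond joins C8 and C4; C8 carries the methoxy group and C4 the methyl group. As drawn, no bond links the two molecules.

Now read the other side of the arrow. Two bonds form, C7-C8 and O9-C4, so a ring closes through C7, N3, O9, C4 and C8. Three of these ring atoms come from the left-hand molecule, C7, N3 and O9, and two from the right-hand one, C8 and C4. C7-N3 and C8-C4 both stand in the new ring, and neither is drawn triple there. The ring carries three groups: the thiophene ring on C7, the methoxy group on C8 and the methyl group on C4. The sulfur atom stays outside the new ring, and no hydrogen atom changes its place in the drawing.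

All of this says which atoms are bonded to which, and it gives no number. Numbers need conventions: unless something else is named, an energy here is an electronic energy at B3LYP-D3(BJ)/def2-SVP in the gas phase and a barrier is counted from the complex of the two partners. Also, the bond orders are of Wiberg's kind, in the IAO basis.

Where does the transition state lie? 22% of the stretch of the path in which the bonds change lies before the transition state. How far have the bond changes come there? Judged by how far the bond changes have come at the transition state, 19% on average (under 40% early, over 60% late), the transition state is early; the per cent of the stretch says where it lies on the way, which is another measure.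

What do the distances C7-C8 and O9-C4 show on this stretch? 22% into the stretch of the path in which the bonds change, the electronic energy at B3LYP-D3(BJ)/def2-SVP in the gas phase stands at 19.0 kcal/mol above the complex of the two partners; C7-C8 is 2.22 Å long (bond order 0.25), O9-C4 is 2.38 Å long (0.18).

How high is the barrier, then? The calculation gives a barrier that comes to 19.0 kcal/mol above the complex of the two partners, in electronic energy at B3LYP-D3(BJ)/def2-SVP in the gas phase. A second level of theory returns a barrier that comes to 21.0 kcal/mol above the complex of the two partners, in electronic energy at ωB97M-V/def2-TZVP//B3LYP-D3(BJ)/def2-SVP in the gas phase. Along the path the bonds change in one stage.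

What do C7-C8 and O9-C4 show toward the close of the stretch? 98% into the stretch of the path in which the bonds change, the electronic energy at B3LYP-D3(BJ)/def2-SVP in the gas phase stands at 58.7 kcal/mol below the complex of the two partners; C7-C8 is 1.49 Å long (bond order 1.11), O9-C4 is 1.47 Å long (1.01). The path goes on beyond the point at 98% of that stretch: the energy there is still 16.7 kcal/mol above the minimum at the product end of the path. The calculation finds a -75.4 kcal/mol reaction energy between the minima at the two ends of the path, in electronic energy at B3LYP-D3(BJ)/def2-SVP in the gas phase.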